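`c1ccc(C[N+:5]([BH3-:3])=[CH2:8])cc1`

The bonds to be made and broken, H3-C8 and B3-H3, are read from the drawn reaction `c1ccc(C[N+:5]([BH3-:3])=[CH2:8])cc1>>c1ccc(C[N:5]([BH2:3])[CH3:8])cc1`. The step drawn here, read from left to right, is a hydride shift from boron to carbon in the Lewis adduct of a borane and an imine. The step starts from the Lewis adduct of the borane and the imine, and the B-N bond stays; the saddle point and the path are computed here for that adduct alone, in the gas phase. The reactant carries a formal positive charge on N5 and a formal negative charge on B3. N5 bears a benzyl group, and its double bond runs to C8, a methylene end with two hydrogens. B3 bears three hydrogens, H3 among them, and has four bonds in all. B3 and C8 are each bonded to N5 and have no bond to each other, so H3 travels between the two ends of a chain of three heavy atoms. B3-H3 breaks and H3-C8 forms in the same step, and C8-N5 drops to a single bond. The product is a neutral aminoborane with no formal charge on any atom. In it C8 is a methyl group on N5, and B3 has three bonds, two of them to hydrogen. N5 has three single bonds, to B3, to C8 and to the benzyl carbon. As its zero a barrier has the reactant at its lowest located minimum; no structure was relaxed in a solvent model: each such model acts on the gas-phase geometries as they are; the level is B3LYP-D3(BJ)/def2-SVP throughout, and the kind of energy is electronic. This step's barrier stands at 30.3 kcal/mol in the gas phase and at 33.1 kcal/mol in a conductor-like polarizable continuum model of acetonitrile, and the shift is +2.8 kcal/mol. Among the steps counted for the class, 108 in all, the shift of the barrier has +2.7 kcal/mol as its median and +1.9 kcal/mol to +3.3 kcal/mol as the span of eight in ten; this step is one of the counted; it lies within that span. Turning to a further step of this class, the barrier in the conductor-like model of acetonitrile is estimated as the one in the gas phase plus 2.7 kcal/mol, plus or minus 0.8 kcal/mol, the span's greatest distance from the median; such a margin leaves the continuum model's own error aside. For the step at hand, 30.3 kcal/mol plus 2.7 kcal/mol gives 33.0 kcal/mol, beside 33.1 kcal/mol computed in the conductor-like model of acetonitrile; the two lie 0.1 kcal/mol apart, inside the margin; had nothing been added, 2.8 kcal/mol would lie between the two.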